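`Fc1ccccc1[C:6]#[N+:4][S-:8].CO[C:3]#[CH:9]>>CO[c:3]1[s:8][n:4][c:6](-c2ccccc2F)[cH:9]1`

`Fc1ccccc1[C:6]#[N+:4][S-:8].c1coc([C:3]#[CH:9])n1>>Fc1ccccc1-[c:6]1[n:4][s:8][c:3](-c2ncco2)[cH:9]1`

Taken from left to right as drawn, the one reaction is a 1,3-dipolar cycloaddition of a nitrile sulfide to an alkyne and so is the other.

The methoxy member and the oxazol-2-yl member share one left-hand partner, the nitrile sulfide, and they make the same new bonds. In that partner, a phenyl ring carrying fluorine beside its point of attachment is bonded to C6, C6 is triple-bonded to N4, and N4 carries S8. N4 has the formal positive charge and S8 the formal negative one. The other molecule on the left-hand side is a terminal alkyne: C9 carries hydrogen, C3 carries the group, and a triple bond joins the two.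

The right-hand side of each reaction is one uncharged molecule, built on a five-membered ring of one sulfur, one nitrogen and three carbons. Two bonds are new there: C6-C9 and S8-C3. They join the two molecules, and the ring runs S8, N4, C6, C9, C3 and back to S8. C6-N4 and C9-C3, triple bonds on the left-hand side, are no longer triple on the right-hand side; both are now ring bonds.

The one change between the members is the group on C3. The methoxy group is bonded to C3 through its oxygen. The oxazol-2-yl group is a five-membered ring with one oxygen and one nitrogen. Its carbon between those two atoms is bonded to C3. On both sides of both reactions the group stands directly on C3, an atom whose bonds change. On the left-hand side C3 is an alkyne carbon; on the right-hand side it is a ring carbon, bonded to S8 and C9.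

Which member has the lower, that is the more negative, reaction energy is said only for differences above 1.0 kcal/mol; the structures of reactants and products were optimised once, in the gas phase, and both media use them; neither the kind of energy nor the level changes: each number is an electronic reaction energy at B3LYP-D3(BJ)/def2-SVP; for both members the reaction energy is taken between the separate, relaxed molecules of the two sides, right-hand side less left-hand side.

Taken in the gas phase, the reaction energy is -87.2 kcal/mol in the methoxy member's case and -85.7 kcal/mol in the oxazol-2-yl member's: the methoxy member is lower in reaction energy by 1.5 kcal/mol.

In a conductor-like polarizable continuum model of acetonitrile the reaction energy of the methoxy member is -83.4 kcal/mol and that of the oxazol-2-yl member -80.6 kcal/mol: the methoxy member is lower in reaction energy by 2.8 kcal/mol.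

On paper, the oxazol-2-yl member's reaction forwards and the methoxy member's backwards add up to an exchange, whose energy is the oxazol-2-yl member's reaction energy less the methoxy member's.

As the medium changes, the methoxy member's reaction energy shifts by +3.8 kcal/mol, the oxazol-2-yl member's by +5.1 kcal/mol; that takes the difference from +1.5 kcal/mol to +2.8 kcal/mol: a change of 1.3 kcal/mol.

For 363 pairs from 281 reactions of the class, a reaction energy shifts by 3.5 kcal/mol in the median, a difference by 0.4 kcal/mol (sizes only); eight in ten differences change by 1.0 kcal/mol at most; ranking is possible in the gas phase for 186 pairs: in the conductor-like model of acetonitrile the ranking comes out the same in 168, opposite in 6, too close to call in 12; that count includes this pair.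

Looking ahead to the next pair of this class, estimate the difference in the conductor-like model of acetonitrile by the one in the gas phase; eight times out of ten the two lie within 1.0 kcal/mol; of the 186 ranked pairs the ranking survives in 168; one reaction energy alone shifts by 3.5 kcal/mol in the median, at least double the 0.4 kcal/mol of a difference; the accuracy of the continuum model is not what these counts test.

This pair: a change of 1.3 kcal/mol in the difference, outside the 1.0 kcal/mol that covers eight pairs in ten; the methoxy member stays the lower member, in the gas phase and in the conductor-like model of acetonitrile.

How often such an estimate holds was counted on some computed cases of the class; for further cases it may hold less often.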